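`N[c:1]1[cH:4][o:3][cH:9][cH:5]1`

Three bonds carry this step as drawn: C1-H5 forms, while C5-H5 breaks and O3-C9 breaks. The starting structure `N[c:1]1[cH:4][o:3][cH:9][cH:5]1` is a five-membered ring in which O3 links C4 and C9, and C1 bears the amino group. H5 stands on C5, the ring carbon next to C1. Moving H5 across to C1 and cutting the ring open at O3 leaves the open chain `N[C@H:1]([CH:4]=[O:3])[C:5]#[CH:9]`. In that chain C1 holds four substituents: the amino group, the former H5, the aldehyde carbon C4 and the alkyne carbon C5. Along with this, C9-C5 becomes the triple bond of the product, C4-O3 rises to a double bond, and C1-C4 drops to a single bond. At the saddle point the reacting atoms form a ring of six atoms.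

The questions that concern a review are these. How high is the barrier of a step that opens the ring and shifts a hydrogen atom in one event? How does the answer depend on the level at which the energy is evaluated? The saddle point and the two minima that flank it were optimised at B3LYP-D3(BJ)/def2-SVP, and every other level enters as a single point on those structures. A convention is needed at this point: energies are given in electronic energy at B3LYP-D3(BJ)/def2-SVP in the gas phase, unless something else is named, and a barrier is counted from the minimum at the reactant end of the path.

For the geometry's own level the computed result is a barrier in electronic energy above the minimum at the reactant end of the path at B3LYP-D3(BJ)/def2-SVP in the gas phase that comes to 92.6 kcal/mol. The product end of the path is placed by a reaction energy in electronic energy between the minima at the two ends of the path at B3LYP-D3(BJ)/def2-SVP in the gas phase that comes to 41.8 kcal/mol.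

What does the dispersion term contribute? Its removal leaves a barrier in electronic energy above the minimum at the reactant end of the path at B3LYP/def2-SVP//B3LYP-D3(BJ)/def2-SVP in the gas phase that comes to 92.7 kcal/mol. Stated as a shift, at B3LYP-D3(BJ)/def2-SVP, in electronic energy, the D3(BJ) dispersion term moves the barrier, counted from the minimum at the reactant end of the path, by 0.1 kcal/mol, which counts as about the same. The accompanying quantity for the two ends of the path is a reaction energy in electronic energy between the minima at the two ends of the path at B3LYP/def2-SVP//B3LYP-D3(BJ)/def2-SVP in the gas phase that comes to 41.5 kcal/mol.

The next level in the series yields a barrier in electronic energy above the minimum at the reactant end of the path at M06-2X/def2-TZVP//B3LYP-D3(BJ)/def2-SVP in the gas phase that comes to 91.1 kcal/mol. Here set against B3LYP-D3(BJ)/def2-SVP, M06-2X/def2-TZVP//B3LYP-D3(BJ)/def2-SVP lowers the barrier, counted from the minimum at the reactant end of the path, by 1.5 kcal/mol, both in electronic energy in the gas phase. The calculation also returns a reaction energy in electronic energy between the minima at the two ends of the path at M06-2X/def2-TZVP//B3LYP-D3(BJ)/def2-SVP in the gas phase that comes to 38.4 kcal/mol.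

The remaining level provides a barrier in electronic energy above the minimum at the reactant end of the path at ωB97M-V/def2-TZVP//B3LYP-D3(BJ)/def2-SVP in the gas phase that comes to 89.5 kcal/mol, alongside a reaction energy in electronic energy between the minima at the two ends of the path at ωB97M-V/def2-TZVP//B3LYP-D3(BJ)/def2-SVP in the gas phase that comes to 37.9 kcal/mol. For this saddle point, set against B3LYP-D3(BJ)/def2-SVP, ωB97M-V/def2-TZVP//B3LYP-D3(BJ)/def2-SVP lowers the barrier, counted from the minimum at the reactant end of the path, by 3.1 kcal/mol, both in electronic energy in the gas phase.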